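`CCOC(=O)/[C:1]([CH:6]=[CH2:10])=[CH:5]/[CH:4]=[CH:11]\[CH3:7]>>CCOC(=O)[C:1](=[CH:6]/[CH3:10])/[CH:5]=[CH:4]\[CH:11]=[CH2:7]`

`F/[C:1]([CH:6]=[CH2:10])=[CH:5]/[CH:4]=[CH:11]\[CH3:7]>>F[C:1](=[CH:6]/[CH3:10])/[CH:5]=[CH:4]\[CH:11]=[CH2:7]`

As drawn, from left to right, either reaction is a [1,7]-sigmatropic hydrogen shift.

What stays the same in both reactions is the carbon chain of seven atoms, running C10, C6, C1, C5, C4, C11, C7. In each reactant, double bonds join C6-C10, C5-C1 and C11-C4; C10 is a terminal methylene carbon, and C7 is a methyl carbon that carries H7. In the same step, H7-C7 breaks and H7-C10 forms, and H7 passes from one end of the chain to the other. Along the chain, C11-C4, C5-C1 and C6-C10 each drops to a single bond, and C7-C11, C4-C5 and C1-C6 each rises to a double bond. The one group that is changed stands on C1: the ethoxycarbonyl member carries an ester group there, bonded through its carbonyl carbon, and the fluoro member carries a fluorine atom. C1 is an inner atom of the chain, two bonds from C10 and four bonds from C7; it belongs to neither H7-C7 nor H7-C10, and its bond to the group is the same on both sides of the arrow. The products are again triene chains, now with a methyl carbon at C10, a terminal methylene carbon at C7 and the group on C1, which is double-bonded to C6.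

The numbers compared are barriers at B3LYP-D3(BJ)/def2-SVP in the gas phase; for either member a barrier is the height above the reactant at its lowest located minimum; no lower barrier is named where the two lie within 1.0 kcal/mol; both kinds of energy are computed on one set of geometries, optimised at B3LYP-D3(BJ)/def2-SVP, with the harmonic frequencies from there; 298.15 K and 1 atm, ideal gas, are the conditions of the free energies. For the ethoxycarbonyl member the barrier in electronic energy is 20.7 kcal/mol, for the fluoro member it is 23.3 kcal/mol; the gap is 2.6 kcal/mol, and the lower barrier is the ethoxycarbonyl member's. The barriers in free energy are 20.2 kcal/mol for the ethoxycarbonyl member and 22.7 kcal/mol for the fluoro member: the ethoxycarbonyl member has the lower barrier, by 2.5 kcal/mol. The barriers move by -0.5 kcal/mol for the ethoxycarbonyl member and by -0.6 kcal/mol for the fluoro member between electronic energy and free energy: the gap (the fluoro member's barrier less the ethoxycarbonyl member's) goes from +2.6 kcal/mol to +2.5 kcal/mol and so moves by 0.1 kcal/mol. Across 165 counted pairs of 68 reactions in this class, the same change of the kind of energy moves a barrier by 0.7 kcal/mol in the median and a pair's gap by 0.3 kcal/mol, sizes without sign; eight of ten gaps move by 0.6 kcal/mol or less; of the 103 pairs with a called gap in electronic energy the order is the same in free energy for 80, the other way round for none and too close to call for 23; this pair is among those counted. For a further pair of this class, what the gap is in electronic energy serves as the estimate in free energy, and eight of ten stay within 0.6 kcal/mol of that; a single barrier is another matter: its median move, 0.7 kcal/mol, is at least twice the gap's, 0.3 kcal/mol; what is counted is what the change of the kind of energy does to a pair's gap, not the error of the harmonic treatment. This pair's own move of the gap, 0.1 kcal/mol, lies within the 0.6 kcal/mol that covers eight cases of ten; and the order stands: the lower barrier is the ethoxycarbonyl member's in electronic energy and in free energy.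

How often such an estimate holds was counted on some computed cases of the class; for further cases it may hold less often.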